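What happens to the bonds in `C[C:1]1=[C:7](c2ccc(C(F)(F)F)cc2)[O:6][C:2](=[O:5])[C:3]1=[O:9]>>C[C:1]([C:7](c1ccc(C(F)(F)F)cc1)=[O:6])=[C:3]=[O:9].[C-:2]#[O+:5]`, and how far along its path does the saddle point lie?

Two bonds have to break, O6-C2 and C2-C3, and the drawn step has no new bond that forms between atoms that were unbonded. These two bonds are the ones that hold C2 in the ring, and C2 leaves with its oxygen, O5. As drawn, from left to right, this step is a loss of carbon monoxide from a furan-2,3-dione to an alpha-oxoketene.

Let us take the reactant slowly. `C[C:1]1=[C:7](c2ccc(C(F)(F)F)cc2)[O:6][C:2](=[O:5])[C:3]1=[O:9]` is a five-membered ring of four carbons and one oxygen: going round, we meet C1, C7, O6, C2 and C3, and C3 is bonded back to C1. C1 and C7 share the double bond of the ring. C2 carries O5 as a carbonyl group, and C3 carries O9 as a second carbonyl group, with the two carbonyl carbons bonded directly to each other. O6 is the one ring oxygen, and it joins C7 to C2.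

Now look at what sits on these atoms. C1 bears a methyl group. C7 bears a phenyl ring, and that phenyl ring has a trifluoromethyl group para to C7. C2 and C3 carry no hydrogen and no substituent beyond their carbonyl oxygens.

Next, follow the bonds that remain. O6 stays on C7 once O6-C2 breaks, and O6-C7 rises to a double bond. C7 is then a ketone carbon that holds the phenyl ring. C1-C7 drops to a single bond, and C3-C1 rises to a double bond. C2-O5 rises to a triple bond, and C2 and O5 leave as carbon monoxide, drawn with a negative formal charge on carbon and a positive one on oxygen. O9 stays on C3, and C3 ends up with a double bond on each side, one to C1 and one to O9. C1 keeps its methyl group, and the phenyl ring with its trifluoromethyl group keeps all its bonds. The ring is gone, and one reactant has become two molecules: carbon monoxide and the open chain `CC(=C=O)C(=O)c1ccc(C(F)(F)F)cc1`.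

How far a bond has come means the share that it has made of its change in Wiberg bond order between the path's two ends; energies are electronic, at B3LYP-D3(BJ)/def2-SVP, in the gas phase, counted from the minimum at the reactant end of the path. The barrier comes to 35.0 kcal/mol, the reaction energy to +24.8 kcal/mol. The saddle point has O6-C2 at 2.13 Å (bond order 0.21) and C2-C3 at 2.14 Å (bond order 0.31). The 294 steps of its class, computed alike, have a median of 68% for how far the two breaking bonds have come at the saddle point, and eight of ten lie between 66% and 73%; here it is 72% on the mean: this step lies at the upper edge of that span, within a point of its end. Cut in two at their median reaction energy, +19.0 kcal/mol, these steps part so: the less uphill half has its saddle points at a median of 67%, the other half at 72%: in this class the bonds have come less far at the saddle points of the less uphill steps; this step is of the more uphill half. The 116 classes computed alike, cut in three by their median reaction energies: in the most downhill third (-107.7 kcal/mol to -31.9 kcal/mol) the classes' saddle points lie at a median of 27%, in the middle third at 40%, in the third at the uphill end (-6.0 kcal/mol to +37.8 kcal/mol) at 51%; this step's class, at +19.0 kcal/mol, is of the last third; for related steps textbooks know this direction, the more downhill the earlier the saddle point, as the Hammond postulate. Over the steps of this step's class the bond in O6-C2's place is the further along at the saddle point in 80 of every 100, the one in C2-C3's place in 0; in 20 the two are level or no call can be made; in this step O6-C2 is the further along. Eight of ten or more of the steps of this step's class keep within 5 points of its median; allow for as much on a next step of the class; less far the less uphill that next step is. B3LYP-D3(BJ)/def2-SVP puts this step's reaction energy too high: on the same geometries ωB97M-V/def2-TZVP gives +16.5 kcal/mol. At ωB97M-V/def2-TZVP the median reaction energy for this step's class would be about +12 kcal/mol in place of +19.0 kcal/mol.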